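On the reactant side of `C[C@H:9]1[O:4][CH:6]=[C:5]1CC#N>>C/[CH:9]=[C:5](\CC#N)[CH:6]=[O:4]`, C9 carries a methyl group and a hydrogen, C5 carries a methylene group that bears the cyano group, and C6 carries a single hydrogen. O4 is bonded to C9 and to C6, while C5 is bonded to C9 by a single bond and to C6 by a double bond. The reactant is therefore a four-membered ring holding one oxygen atom, with a stereocentre at the methyl-bearing carbon.

As drawn, from left to right, this step is a four-electron ring opening of a 2H-oxete.

On the product side the ring is gone: O4-C9 breaks, O4-C6 rises to a double bond, C5-C9 rises to a double bond, and C6-C5 drops to a single bond. The methyl group then stands on an alkene carbon, the methylene group with its cyano group stays on C5, and C6 has become an aldehyde carbon.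

All of this can be read from the drawing. What the drawing leaves open is a number: how high does the saddle point between these two structures lie? And once a figure is in hand, what does it stand for: how far does it move with the kind of energy quoted, and how far with the method applied to fixed geometries?

Throughout, energies are given in electronic energy at ωB97M-V/def2-TZVP//B3LYP-D3(BJ)/def2-SVP in the gas phase, unless something else is named, and a barrier is counted from the reactant at its lowest located minimum. For this step the calculation finds a barrier of 27.0 kcal/mol in electronic energy above the reactant at its lowest located minimum at ωB97M-V/def2-TZVP//B3LYP-D3(BJ)/def2-SVP in the gas phase. Next comes a barrier of 25.1 kcal/mol in electronic energy with zero-point energy above the reactant at its lowest located minimum at ωB97M-V/def2-TZVP//B3LYP-D3(BJ)/def2-SVP in the gas phase. The enthalpy appears as a barrier of 25.3 kcal/mol in enthalpy above the reactant at its lowest located minimum at ωB97M-V/def2-TZVP//B3LYP-D3(BJ)/def2-SVP in the gas phase. The free energy arrives as a barrier of 24.7 kcal/mol in free energy (harmonic, 1 atm) above the reactant at its lowest located minimum at ωB97M-V/def2-TZVP//B3LYP-D3(BJ)/def2-SVP in the gas phase. A different handling of the low modes yields a barrier of 24.9 kcal/mol in free energy (low modes after Grimme, 1 atm) above the reactant at its lowest located minimum at ωB97M-V/def2-TZVP//B3LYP-D3(BJ)/def2-SVP in the gas phase. The standard state of a free energy for a dissolved species is the fixed reference concentration at which its free energy is quoted. On that scale the two free energies stand as a barrier of 24.7 kcal/mol in free energy (harmonic, 1 M) above the reactant at its lowest located minimum at ωB97M-V/def2-TZVP//B3LYP-D3(BJ)/def2-SVP in the gas phase and a barrier of 24.9 kcal/mol in free energy (low modes after Grimme, 1 M) above the reactant at its lowest located minimum at ωB97M-V/def2-TZVP//B3LYP-D3(BJ)/def2-SVP in the gas phase.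

The geometries can also stay put while the energy method alone changes. Side by side, with the saddle point and the minima on both sides kept as optimised at B3LYP-D3(BJ)/def2-SVP, the barrier in electronic energy above the reactant at its lowest located minimum in the gas phase comes to 23.8 kcal/mol at B3LYP-D3(BJ)/def2-SVP, 22.0 kcal/mol at B3LYP-D3(BJ)/def2-TZVP, 30.9 kcal/mol at M06-2X/6-31G(d) and 27.0 kcal/mol at ωB97M-V/def2-TZVP. Set against the level of the geometries, going from B3LYP-D3(BJ)/def2-SVP to B3LYP-D3(BJ)/def2-TZVP//B3LYP-D3(BJ)/def2-SVP, in electronic energy in the gas phase, lowers the barrier, counted from the reactant at its lowest located minimum, by 1.8 kcal/mol. On the same comparison, going from B3LYP-D3(BJ)/def2-SVP to M06-2X/6-31G(d)//B3LYP-D3(BJ)/def2-SVP, in electronic energy in the gas phase, raises the barrier, counted from the reactant at its lowest located minimum, by 7.1 kcal/mol.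

What remains is where the step leads. The path ends in a -21.8 kcal/mol reaction energy in electronic energy between the minima at the two ends of the path at ωB97M-V/def2-TZVP//B3LYP-D3(BJ)/def2-SVP in the gas phase. The same path shows a -25.5 kcal/mol reaction energy in electronic energy between the minima at the two ends of the path at B3LYP-D3(BJ)/def2-SVP in the gas phase.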